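`C[C@:6]1([C:5](=O)C2CC2)[CH:9]=[CH:4][CH:1]=[CH:3]1`

C6 is the one saturated ring carbon of the five-membered ring as drawn. It carries a methyl group and, through the carbonyl carbon C5, a cyclopropyl ketone. Its ring neighbours C9 and C3 each bear one hydrogen, and each stands in a double bond, C9 to C4 and C3 to C1. What exactly has to change? The step as drawn is `C[C@:6]1([C:5](=O)C2CC2)[CH:9]=[CH:4][CH:1]=[CH:3]1>>C[C:6]1=[CH:3][CH:1]=[CH:4][C@@H:9]1[C:5](=O)C1CC1`.

The step drawn here, read from left to right, is a [1,5]-sigmatropic shift of an acyl group around a cyclopentadiene ring.

C5-C6 breaks and C5-C9 forms in the same step. C6-C3 rises to a double bond and C4-C1 gains double-bond character, while C9-C4 and C1-C3 drop to single bonds.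

What barrier might these structures lead one to expect? The forecaster reasoned that acyl groups would migrate well around this ring. It argued that the carbonyl pi system could accept electron density from the diene at the transition state. It thought that leaving the quaternary centre at C6 would also help. It expected a barrier below that of a hydrogen shift in the same ring. The forecaster reasoned that a methyl group on a double bond would give a more substituted, more stable diene. It expected the product to end below the reactant.

A number can be trusted only once its convention is fixed: unless something else is named, an energy here is an electronic energy at ωB97M-V/def2-TZVP on geometries from B3LYP-D3(BJ)/def2-SVP in the gas phase, and a barrier is counted from the reactant at its lowest located minimum. How high, then, is the saddle point? The calculation places it at a barrier of 23.0 kcal/mol in electronic energy above the reactant at its lowest located minimum at ωB97M-V/def2-TZVP//B3LYP-D3(BJ)/def2-SVP in the gas phase. For the height of this climb, the blind forecast of 22.0 kcal/mol for the barrier in electronic energy above the reactant at its lowest located minimum at ωB97M-V/def2-TZVP//B3LYP-D3(BJ)/def2-SVP in the gas phase lies 1.0 kcal/mol under the calculated value and counts as a hit.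

Is a bare electronic figure enough? Counting zero-point energy, the step shows a barrier of 22.1 kcal/mol in electronic energy with zero-point energy above the reactant at its lowest located minimum at ωB97M-V/def2-TZVP//B3LYP-D3(BJ)/def2-SVP in the gas phase. Enthalpy is the next kind to check, and it brings a barrier of 21.8 kcal/mol in enthalpy above the reactant at its lowest located minimum at ωB97M-V/def2-TZVP//B3LYP-D3(BJ)/def2-SVP in the gas phase. The harmonic treatment of free energy yields a barrier of 22.8 kcal/mol in free energy (harmonic, 1 atm) above the reactant at its lowest located minimum at ωB97M-V/def2-TZVP//B3LYP-D3(BJ)/def2-SVP in the gas phase. The low modes need their own test, which returns a barrier of 22.4 kcal/mol in free energy (low modes after Grimme, 1 atm) above the reactant at its lowest located minimum at ωB97M-V/def2-TZVP//B3LYP-D3(BJ)/def2-SVP in the gas phase.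

What does the reference state do? For a dissolved species, the standard state is the reference concentration at which its free energy is quoted. The harmonic treatment then stands at a barrier of 22.8 kcal/mol in free energy (harmonic, 1 M) above the reactant at its lowest located minimum at ωB97M-V/def2-TZVP//B3LYP-D3(BJ)/def2-SVP in the gas phase. The low-mode treatment stands at a barrier of 22.4 kcal/mol in free energy (low modes after Grimme, 1 M) above the reactant at its lowest located minimum at ωB97M-V/def2-TZVP//B3LYP-D3(BJ)/def2-SVP in the gas phase.

From which point should the count start? Taking the end of the path as the zero, the calculation shows a barrier of 23.0 kcal/mol in electronic energy above the minimum at the reactant end of the path at ωB97M-V/def2-TZVP//B3LYP-D3(BJ)/def2-SVP in the gas phase.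

Where does the step lead? The path ends in a reaction energy in electronic energy between the minima at the two ends of the path at ωB97M-V/def2-TZVP//B3LYP-D3(BJ)/def2-SVP in the gas phase that comes to -2.4 kcal/mol. The two sides show a reaction energy in electronic energy between the separate, relaxed molecules of the two sides at ωB97M-V/def2-TZVP//B3LYP-D3(BJ)/def2-SVP in the gas phase that comes to -2.4 kcal/mol. The calculation also yields a reaction energy in electronic energy between the minima at the two ends of the path at B3LYP-D3(BJ)/def2-SVP in the gas phase that comes to -2.9 kcal/mol. The blind forecast of -4.0 kcal/mol for the reaction energy in electronic energy between the separate, relaxed molecules of the two sides at ωB97M-V/def2-TZVP//B3LYP-D3(BJ)/def2-SVP in the gas phase lies 1.6 kcal/mol under the calculated value and counts as a hit.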